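`C[C@@H:2](c1c(F)c(F)c(F)c(F)c1F)[c:3]1[n:5][o:9][c:6](=O)[o:8]1>>C[C@@H:2](c1c(F)c(F)c(F)c(F)c1F)[N:5]=[C:3]=[O:8].O=[C:6]=[O:9]`

`CC[C@@H:2](C)[c:3]1[n:5][o:9][c:6](=O)[o:8]1>>CC[C@@H:2](C)[N:5]=[C:3]=[O:8].O=[C:6]=[O:9]`

Read from left to right, both reactions drawn here are of one class: each is a loss of carbon dioxide from a dioxazolone to an isocyanate (the Lossen type).

One group separates the two reactions: C2 bears a pentafluorophenyl group in the pentafluorophenyl member and an ethyl group in the ethyl member. Beside that group, C2 carries a methyl group and a hydrogen in both members, and its remaining bond runs to C3. Each reactant is a dioxazolone, a five-membered ring of two oxygens, one nitrogen and two carbons, with a carbonyl group on one of the two carbons. In the ring, C3 is bonded to N5 and O8, C6 is bonded to O8 and O9 and carries the carbonyl oxygen, and O9 is bonded to N5. The drawn changes are common to both members: C2-N5 forms, C2-C3 breaks, N5-O9 breaks and C6-O8 breaks. C3-O8 rises to a double bond and O9-C6 rises to a double bond. The varied group stands directly on C2, an atom that gains the bond to N5 and loses the bond to C3; the group itself has no bond to any ring atom. Each member gives carbon dioxide, made up of C6, O9 and the carbonyl oxygen, and an isocyanate in which C2 is bonded to N5, N5 to C3 and C3 to O8.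

The two barriers have the same kind of zero: the reactant at its lowest located minimum; the level and the medium stay the same throughout: B3LYP-D3(BJ)/def2-SVP, in the gas phase; no structure is optimised anew for the other kind of energy: geometries and harmonic frequencies are those of B3LYP-D3(BJ)/def2-SVP; two barriers that lie 1.0 kcal/mol or less apart count as too close to call; the free energies are for 298.15 K, each molecule taken as an ideal gas at 1 atm.

The barriers in electronic energy are 38.2 kcal/mol for the pentafluorophenyl member and 36.8 kcal/mol for the ethyl member: the two lie 1.4 kcal/mol apart, and the ethyl member has the lower barrier.

The pentafluorophenyl member comes to a barrier of 34.3 kcal/mol in free energy, the ethyl member to one of 32.9 kcal/mol: the two lie 1.4 kcal/mol apart, and the ethyl member has the lower barrier.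

The pentafluorophenyl member's barrier moves by -3.9 kcal/mol from electronic energy to free energy, the ethyl member's by -3.9 kcal/mol: taken as the ethyl member's barrier less the pentafluorophenyl member's, the gap is -1.4 kcal/mol before the change and after, the same to the tenth.

With 269 pairs of 190 reactions of this class counted, a barrier's move has a median size of 4.3 kcal/mol, a gap's move one of 0.2 kcal/mol, and eight of ten gaps move by no more than 0.5 kcal/mol; counted over the 63 pairs whose gap is called in electronic energy: the same order in free energy in 36, the other order in none, too close to call in 27; this pair is among those counted.

When a further pair of the class is taken up, the gap in free energy is usually found within 0.5 kcal/mol of the gap in electronic energy; a single barrier is another matter: its median move, 4.3 kcal/mol, is at least twice the gap's, 0.2 kcal/mol; these numbers are on the change of the kind of energy alone, not on how true the harmonic treatment is.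

This pair's own move of the gap, 0.0 kcal/mol, lies within the 0.5 kcal/mol that covers eight cases of ten; and the order stands: the lower barrier is the ethyl member's in electronic energy and in free energy.

How often such an estimate holds was counted on some computed cases of the class; for further cases it may hold less often.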